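The question is how high the barrier of the step `N#Cc1ccc([C@@:9]2(c3ccccc3)[CH2:5][C:1](=O)[O:8]2)cc1>>N#Cc1ccc([C:9](c2ccccc2)=[O:8])cc1.O=[C:1]=[CH2:5]` stands and what its transition state looks like.

The forecaster reasoned that the groups on C9 would matter most. The step drawn here, read from left to right, is a [2+2] cycloreversion of a beta-lactone to a ketene and a carbonyl compound. The drawn reactant holds a four-membered lactone ring. C9 of that ring bears a phenyl group and a cyanophenyl group, and C5 is a methylene carbon between C9 and the carbonyl carbon C1. Between the two sides of the step, C5-C9 and O8-C1 break, C9-O8 rises to a double bond, and C5-C1 rises to a double bond.

The forecaster expected positive charge to build on C9 as C5-C9 lengthened. It reasoned that both aryl rings would spread this charge. It thought that the cyano group would dampen this help only slightly. The forecaster pictured C1 as an acyl fragment already on its way to the ketene carbonyl. The forecaster argued that charge at C9 would be better supported than charge at C1. It concluded that C5-C9 should stretch considerably more than O8-C1 at the transition state. The forecaster reasoned that the whole cost would be the loss of two ring bonds against the gain of two pi bonds. It assumed that forming a reactive cumulene from a closed ring would be strongly endothermic. It expected the transition state to lie toward the product side with both bonds beyond bonding distance. The forecaster concluded that the transition state would be late. It guessed a value for the barrier and a length for each breaking bond.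

The path starts from the closed ring with C5-C9 at 1.55 Å at the reactant end of the path and O8-C1 at 1.37 Å. The calculation then places C5-C9 at 2.44 Å at the transition state. The forecast of 2.25 Å for C5-C9 was 0.19 Å too short. Across the ring, the optimised structure has O8-C1 at 1.52 Å. The forecast of 1.95 Å for O8-C1 was 0.43 Å too long.

Next comes the progress of each bond. By bond order is meant the Wiberg bond order in the IAO basis, by charge the IAO charge, at B3LYP-D3(BJ)/def2-SVP. The two ring bonds show a bond order of 0.30 for C5-C9 at the transition state and a bond order of 0.72 for O8-C1. The other two bonds show a bond order of 1.31 for C5-C1 and a bond order of 1.19 for C9-O8. C5-C9 has made 69% of its change in bond order, and O8-C1 has made 31% of its change in bond order. On average the two breaking bonds stand at 50% of their change in bond order, and the calculation gives a synchronicity of 0.62 at the transition state. Along the path C5-C9 changes before O8-C1, and along the path the bonds change in one stage. As for the position of the saddle point on the path, the blind forecast that the transition state would be late does not hold: the saddle point is central.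

The energy of the step remains. Unless something else is named, an energy here is an electronic energy at ωB97M-V/def2-TZVP on geometries from B3LYP-D3(BJ)/def2-SVP in the gas phase, and a barrier is counted from the minimum at the reactant end of the path. For the whole step the calculation yields a reaction energy in electronic energy between the minima at the two ends of the path at ωB97M-V/def2-TZVP//B3LYP-D3(BJ)/def2-SVP in the gas phase that comes to 21.5 kcal/mol. For the climb itself, the barrier in electronic energy above the minimum at the reactant end of the path in the gas phase, always with the saddle point and the minima on both sides as optimised at B3LYP-D3(BJ)/def2-SVP, comes to 41.9 kcal/mol at B3LYP-D3(BJ)/def2-SVP, 42.6 kcal/mol at B3LYP/6-31G(d), 48.0 kcal/mol at PBE0-D3(BJ)/def2-SVP, 51.9 kcal/mol at ωB97X-D/6-311+G(d,p) and 51.4 kcal/mol at ωB97M-V/def2-TZVP. The blind forecast of 48.0 kcal/mol for the barrier in electronic energy above the minimum at the reactant end of the path at ωB97M-V/def2-TZVP//B3LYP-D3(BJ)/def2-SVP in the gas phase was 3.4 kcal/mol too low.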